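`C[C:3](C)(/[CH:9]=[CH:2]/c1cccc(C(F)(F)F)c1)[O:6][C:5]#[N:4]`

N4-C2 has to form and O6-C3 has to break in `C[C:3](C)(/[CH:9]=[CH:2]/c1cccc(C(F)(F)F)c1)[O:6][C:5]#[N:4]>>C[C:3](C)=[CH:9][C@H:2](c1cccc(C(F)(F)F)c1)[N:4]=[C:5]=[O:6]`. The step drawn here, read from left to right, is a [3,3]-sigmatropic rearrangement of an allylic cyanate or thiocyanate to an isocyanate or isothiocyanate. Read the drawing atom by atom. On the left, C3 carries two methyl groups and O6; O6 is joined to C5, and C5 is joined to N4 by a triple bond. C9 and C2 are joined by a double bond, and C2 carries the benzene ring with the trifluoromethyl group. On the right, N4 is bonded to C2, C5 stands between N4 and O6 with a double bond to each, and C3 has its double bond to C9. C9-C2 drops to a single bond. C3-C9 rises to a double bond. C5-O6 rises to a double bond. The two methyl groups stay on C3 and the benzene ring stays on C2 on both sides. Counted along the chain, C2, C9, C3, O6, C5 and N4 make six atoms, with C2 and N4 at its two ends.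

The drawing says nothing about how high the path climbs or in what sequence these bonds move, and a sceptic wants figures for both. Two conventions apply from here on. The setting, unless another is named: electronic energy, B3LYP-D3(BJ)/def2-SVP, the gas phase, with a barrier measured from the minimum at the reactant end of the path. By bond order is meant the Wiberg bond order in the IAO basis, by charge the IAO charge.

Where do O6-C3 and N4-C2 stand on the way up? At 26% of the stretch of the path in which the bonds change, the electronic energy at B3LYP-D3(BJ)/def2-SVP in the gas phase is 9.0 kcal/mol above the minimum at the reactant end of the path, with N4-C2 at 2.67 Å (bond order 0.09), O6-C3 at 2.03 Å (0.33). Where does the transition state lie? The transition state is reached at 35% of the stretch of the path in which the bonds change. How high is that saddle point? The calculation finds a barrier of 9.4 kcal/mol above the minimum at the reactant end of the path, in electronic energy at B3LYP-D3(BJ)/def2-SVP in the gas phase. Beside it stands a barrier of 15.4 kcal/mol above the minimum at the reactant end of the path, in electronic energy at ωB97M-V/def2-TZVP//B3LYP-D3(BJ)/def2-SVP in the gas phase. And how far have the bonds come there? Judged by how far the bond changes have come at the transition state, 42% on average (under 40% early, over 60% late), the transition state is central; the per cent of the stretch says where it lies on the way, which is another measure.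

Do N4-C2 and O6-C3 change together or one after the other? Along the path N4-C2 lags behind O6-C3. Which of the two has come further at the saddle point? O6-C3 is further along than N4-C2 at the transition state. Where does each reach the middle of its change? O6-C3 reaches half of its change at 21% of the stretch of the path in which the bonds change, and N4-C2 reaches half of its change at 73% of that stretch. The path runs in two stages through a single transition state, with no minimum between them.

What remains of O6-C3, and what has become of N4-C2, at the close of the stretch in which the bonds change? At 100% of the stretch of the path in which the bonds change, the electronic energy at B3LYP-D3(BJ)/def2-SVP in the gas phase is 12.1 kcal/mol below the minimum at the reactant end of the path, with N4-C2 at 1.53 Å (bond order 0.87), O6-C3 at 2.85 Å (0.01). At 100% of that stretch the path is not yet at its end: the energy there lies 12.5 kcal/mol above the minimum at the product end of the path. The calculation gives a reaction energy that comes to -24.6 kcal/mol between the minima at the two ends of the path, in electronic energy at B3LYP-D3(BJ)/def2-SVP in the gas phase.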